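How high is the barrier to this one carbon-carbon bond? The reaction as drawn is `c1(O)c(ccc(c1)/C=C/C(=O)O[C@H]1[C@H](O)[C@@H]([C@@H](O)[C:6](O)C1)O)O.O=C([CH:8]=[CH2:9])OC>>C(/C(O[C@H]1[C@@H]([C@@H]([C@H]([C@:6]([CH2:9][CH:8]C(OC)=O)(C1)O)O)O)O)=O)=C\c1ccc(c(c1)O)O`. In kind, the step is an addition of a carbon radical to an alkene with an acceptor group. The substrate carries a six-membered carbon ring with four hydroxyl groups and an ester group. C6 is a ring atom that bears one of those hydroxyl groups, and its ring neighbours are a methylene carbon and a carbon with a hydroxyl group. In the methyl acrylate, C8 bears the ester group and C9 is the methylene end of the double bond. As drawn, C6-C9 forms and nothing breaks, and C9-C8 becomes a single bond. In the product, C8 is drawn as the radical centre, next to the ester group. Two questions about the geometry are open. How close do C6 and C9 stand at the saddle point? And how much has C9-C8 stretched there? The transition state has C6-C9 at 2.29 Å in the transition state, with C9-C8 of length 1.36 Å at the saddle point. Set beside these are a C9-C8 distance of 1.33 Å at the start of the path and a C9-C8 distance of 1.48 Å in the path's last minimum. The new bond itself measures a C6-C9 distance of 1.55 Å in the path's last minimum. What energy goes with this geometry? The measure is gas-phase free energy (low modes treated after Grimme, at 298 K and 1 atm), from the two partners' complex. The neural network potential OrbMol v2 produced the coordinates and energies. For this step the computation shows a barrier of 3.1 kcal/mol. Where does the step end? Its balance comes out as a -19.7 kcal/mol reaction energy, from one end of the path to the other. The barrier counts from a single conformer and arrangement of the partners, and a lower one is not ruled out. The potential aims to copy ωB97M-V in def2-TZVPD.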